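The forecaster could see the structures of the reactants and the product and the bonds that change, and it could see no number from any calculation. The reaction as drawn is `o1nc(-c2c(c(OC)cc(c2)Br)OC)nc1[C@@H]1[N:5](CCCC1)C.C=C[CH2:2][Br:3]>>C=C[CH2:2][N@+:5]1(C)CCCC[C@@H]1c1nc(-c2cc(Br)cc(OC)c2OC)no1.[Br-:3]`. In kind, the step is an SN2 attack on an alkyl halide by a tertiary amine.

The substrate carries a saturated six-membered ring with one nitrogen in it. One carbon beside that nitrogen bears a five-membered ring holding two nitrogens and one oxygen. The ring nitrogen is N5, and it has a methyl group on it. C2 is the methylene carbon of the allyl bromide, bonded to Br3 and to the vinyl group. N5-C2 forms and C2-Br3 breaks. In the product N5 carries a formal positive charge, and Br3 stands alone as bromide.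

The forecaster reasoned that two neutral molecules forming an ion pair would need strong charge separation at the transition state. That charge separation should raise the barrier and push the transition state toward the product side. The forecaster judged that the vinyl group beside C2 would lower the barrier. It also expected bromide to leave readily and the large substrate to ease the developing dipole. The forecaster thought the groups around N5 would raise the barrier. It reasoned that the five-membered ring would draw density away and weaken N5 as a nucleophile. The forecaster weighed these effects against each other and put one figure on the barrier. It expected clear stretching of C2-Br3 at the transition state, and it expected N5-C2 to stay longer than its final length because the groups around N5 would prevent a tighter approach.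

The origin of both energies and geometries is the neural network potential OrbMol v2. Gas-phase electronic energy is meant, measured from the separate molecules, if nothing else is said.

For this step the computation yields a barrier that comes to 20.5 kcal/mol. The blind forecast of 16.0 kcal/mol for the barrier came out 4.5 kcal/mol too low. The path started from a single starting conformer.

Now the two changing bonds. GFN2-xTB supplied the Wiberg bond orders and the charges. The saddle point has a bond order of 0.38 for N5-C2 in the transition structure and a bond order of 0.42 for C2-Br3.

The allyl bromide in the reactant has C2-Br3 measuring 1.96 Å at the start of the path, and the saddle point has C2-Br3 measuring 2.61 Å in the transition state. The guess of 2.50 Å for C2-Br3 proved 0.11 Å too short.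

On the side of the new bond, the product has N5-C2 measuring 1.52 Å in the path's last minimum, and the computed saddle point has N5-C2 measuring 1.94 Å at the transition state. The guess of 2.08 Å for N5-C2 proved 0.14 Å too long. The potential mimics ωB97M-V with def2-TZVPD.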